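How do I read this step from its two structures, and what number goes with it?

Start with the groups at the reacting atoms, as drawn in `CC(=O)c1ccc(/[N:5]=[CH:2]/[CH:4]=[C:3](/C)[CH3:7])cc1>>CC(=O)c1ccc([NH:5]/[CH:2]=[CH:4]\[C:3](C)=[CH2:7])cc1`. N5 carries a phenyl ring with an acetyl group para to it, C2 carries one hydrogen, and C3 carries two methyl groups, one of which is C7, with H7 among its three hydrogens.

The step drawn here, read from left to right, is a [1,5] sigmatropic shift of hydrogen from a methyl group, cis to the imine carbon and facing the lone pair of nitrogen, to the nitrogen of a 1-azadiene, giving a dienamine.

The left side is the azadiene: N5 is double-bonded to C2, C2 is single-bonded to C4, and C4 is double-bonded to C3. Across the N5-C2 double bond, the phenyl ring and C4 stand trans. The right side is the dienamine, with an amine nitrogen at N5 and a chain that ends in the methylene carbon C7.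

Now compare the two drawings bond by bond. One bond is new on the product side, the N5-H7 bond, and one is gone, H7-C7. N5 bears no hydrogen on the left, and H7 is its only hydrogen on the right. C7 has two hydrogens on the right. Along the chain of five heavy atoms, C2-N5 drops to a single bond, C4-C2 rises to a double bond, C3-C4 drops to a single bond, and C7-C3 rises to a double bond. Across the C4-C2 double bond of the product, N5 and C3 stand cis as drawn.

The class is one in which one molecule becomes another; a reaction energy here is the product side's energy less the reactant side's, taken between the reactant and the product, each at its lowest located minimum; energies, geometries and harmonic frequencies alike come from B3LYP-D3(BJ)/def2-SVP, gas phase; free energies are for ideal gases at 298.15 K, each species at 1 atm. In electronic energy the reaction energy is 0.7 kcal/mol, in free energy 1.8 kcal/mol: this step's correction comes to +1.1 kcal/mol. The entropy term alone comes to +0.4 kcal/mol: as many molecules leave as entered, and what changes is mostly vibration; the remaining +0.7 kcal/mol of the correction comes from zero-point energy and thermal enthalpy. Taking every class together, over 14,077 computed steps in which one molecule becomes another, none larger than 26 non-hydrogen atoms, the corrections centre on a median of 0.0 kcal/mol, with four in five between -1.7 kcal/mol and +2.8 kcal/mol; so a step of no known class is estimated by its electronic reaction energy unchanged, with 2.8 kcal/mol as the margin. Within the class, over 71 counted steps, the correction has its median at +1.2 kcal/mol; +0.7 kcal/mol to +2.0 kcal/mol holds four of five; this step lies inside that range. With the class known, add 1.2 kcal/mol to a further step's electronic reaction energy to get the one in free energy, with a margin of 0.8 kcal/mol, that range's farthest reach from its median; such a margin covers the correction alone and says nothing of how accurate either reaction energy is. Here the rule by the count of molecules leaves 0.7 kcal/mol as it stands, and the calculation gives 1.8 kcal/mol: a gap of 1.1 kcal/mol, inside that rule's margin of 2.8 kcal/mol. With the class known, 0.7 kcal/mol plus 1.2 kcal/mol comes to 1.9 kcal/mol, which leaves 0.1 kcal/mol to the computed 1.8 kcal/mol, inside the class's margin of 0.8 kcal/mol; of the two the class's rule lands nearer.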